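A tert-butyl group sits on one alkene carbon in the step as drawn: `[CH2:8]=[NH+:7][CH2-:6].CC(C)(C)[CH:3]=[CH2:4]>>CC(C)(C)[C@@H:3]1[CH2:6][NH:7][CH2:8][CH2:4]1`. The step drawn here, read from left to right, is a 1,3-dipolar cycloaddition of an azomethine ylide to an alkene. In the alkene `[CH2:4]=[CH:3]C(C)(C)C`, C3 bears the tert-butyl group and one hydrogen and is double-bonded to C4, a methylene end. The ylide `[CH2:8]=[NH+:7][CH2-:6]` is a chain of three heavy atoms: C8 is a methylene carbon double-bonded to N7, N7 carries one hydrogen and the positive charge, and C6 is a methylene carbon with the negative charge. The product `CC(C)(C)[C@H:3]1[CH2:4][CH2:8][NH:7][CH2:6]1` is a neutral saturated ring of five atoms, with N7 as its nitrogen. Two new bonds stand in it: C8-C4 and C6-C3. C8-N7 drops to a single bond, and C4-C3 drops to a single bond. Both formal charges are gone. C3 now carries the tert-butyl group, one hydrogen, C4 and C6, and is drawn with a single configuration. The energies are electronic, in the gas phase; the two levels differ in how the energy is computed, not in the structures: the geometries are those of B3LYP-D3(BJ)/def2-SVP; a reaction energy is the difference between the separate, relaxed molecules of the two sides. This step's reaction energy reads -58.3 kcal/mol at B3LYP/def2-SVP and -65.5 kcal/mol at B3LYP-D3(BJ)/def2-SVP; the shift is -7.2 kcal/mol. Over 449 counted steps of this class, the same change of level shifts the reaction energy by -8.0 kcal/mol in the median, by -9.3 kcal/mol to -6.5 kcal/mol in eight of ten; this step is among those counted and lies inside that span. With a further step of this class in hand, take 8.0 kcal/mol off its reaction energy at B3LYP/def2-SVP to estimate the one at B3LYP-D3(BJ)/def2-SVP; 1.5 kcal/mol is the margin, as far as that span reaches from the median; the margin tells how well the one level can stand in for the other in this class, not how accurate either is. On this step: -58.3 kcal/mol less 8.0 kcal/mol gives -66.3 kcal/mol, against -65.5 kcal/mol at B3LYP-D3(BJ)/def2-SVP, 0.8 kcal/mol away, inside the margin.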